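Question: for the rearrangement `C[O:5][CH2:6][N:9]=[C:8]=N>>[H]/N=[C:8](/[N:9]=[CH2:6])[O:5]C`, what would a reader of the structures alone forecast for the transition state and the barrier, and what does the calculation give?

The forecaster could see the two drawn structures, the list of changing bonds, the method and the medium. It could see no length, no bond order and no energy. The reactant is `C[O:5][CH2:6][N:9]=[C:8]=N` and the product is `[H]/N=[C:8](/[N:9]=[CH2:6])[O:5]C`. In the reactant the methoxy oxygen O5 is bonded to the methylene carbon C6, and C6 is bonded to N9. In the product O5 is bonded to C8. O5-C8 forms and C6-O5 breaks. The reacting atoms O5, C6, N9 and C8 make a ring of four atoms at the saddle point.

The forecaster reasoned that the central carbon C8 is electrophilic, so that a lone pair on O5 could begin to bond to it from a distance. It expected the cleavage of C6-O5 to be the harder part. The forecaster thought that this cleavage would be helped by the double bond developing from C6 to N9, and that no charge would be stranded on oxygen because its methyl group stays. The forecaster argued that a four-membered ring should give poor overlap for the attacking lone pair, so the barrier was expected to be high while staying under the cost of plain heterolysis. It expected a transition state that is central, with the forming bond shorter than the breaking one.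

Bond orders (Wiberg, IAO basis) and IAO charges are ours, at B3LYP-D3(BJ)/def2-SVP on the geometries of the RGD1 data set. The saddle point and the energies are that set's own: electronic energies at B3LYP-D3/TZVP in the gas phase, each side as the set optimised it. The set assigned the saddle point to this reaction with a trained classifier, and it reports no path followed from it at a DFT level.

At the saddle point the calculation gives O5-C8 at 1.72 Å and C6-O5 at 1.88 Å at the transition state. The bond orders go with these lengths: the calculation gives an O5-C8 bond order of 0.55 and a C6-O5 bond order of 0.48. On how far each has changed: O5-C8 has made 54% of its change in bond order, and C6-O5 has made 52% of its change in bond order. The two other bonds of the ring show an N9-C8 bond order of 1.39 and a C6-N9 bond order of 1.38. For the charges the calculation gives a charge of 0.40 e on C8 and a charge of -0.39 e on O5.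

Now the energies. The calculation gives a barrier above the reactant that comes to 52.8 kcal/mol. Between the two sides it gives a 1.4 kcal/mol reaction energy. For the way back it gives a reverse barrier above the product that comes to 51.4 kcal/mol.

The verdicts come item by item. On the forming bond: the blind forecast of 1.85 Å for O5-C8 at the transition state is 0.13 Å longer than the calculated value and counts as a hit. On the breaking bond: the forecast of 1.95 Å for C6-O5 is 0.07 Å longer than the calculated value and counts as a hit. On the position of the saddle point: the blind forecast that the transition state would be central holds: this is a central transition state. On the height: the blind forecast of 33.0 kcal/mol for the barrier lies 19.8 kcal/mol under the calculated value.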